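The ring of atoms in which the bonds change belongs to the reaction `C=N[CH:1]=[CH2:2].[OH:4][CH2:7][CH3:5]>>[O:4]=[CH2:7].C=N[CH:1]([CH3:2])[CH3:5]`, and at the saddle point it has six members: H4, O4, C7, C5, C1 and C2. Sorted by what happens to the bonds, this step stands with steps that start from two molecules, from a public data set, recomputed at one level, in which likewise a carbon-carbon bond forms, a carbon-hydrogen bond forms, a carbon-carbon bond breaks, a hydrogen-oxygen bond breaks, a carbon-oxygen single bond becomes a double bond and a carbon-carbon double bond becomes a single bond. The sorting looks at the changing bonds and at which of them share an atom, at nothing beyond in the molecules; the members hold up to 10 non-hydrogen atoms. One molecule, `[CH2:2]=[CH:1]N=C`, is an imine with a vinyl group on its nitrogen. C1 is the vinyl carbon joined to that nitrogen and bears one hydrogen; C2 is the methylene end, with two hydrogens, and a double bond joins C1 and C2. The other molecule, `[CH3:5][CH2:7][OH:4]`, is ethanol. O4 is its hydroxyl oxygen and carries H4; C7 bears O4 and two hydrogens, and C5 is the methyl carbon bonded to C7. At the oxygen, O4-H4 breaks, and H4-C2 forms at the methylene end. C7-C5 breaks, and C5-C1 forms at the carbon that bears the nitrogen. C1-C2 drops to a single bond, and C7-O4 rises to a double bond. Two molecules result. One is formaldehyde, `[CH2:7]=[O:4]`, in which C7 carries two hydrogens and the new double bond to O4. The other is `C=N[CH:1]([CH3:2])[CH3:5]`, an imine in which C1 now bears nitrogen, hydrogen and two methyl groups: C5, and C2 with the former H4 as its third hydrogen. B3LYP-D3(BJ)/def2-SVP for energies, geometries and harmonic frequencies alike, ideal gases at 298.15 K and 1 atm each; in this class two molecules meet at the saddle point, and barriers count from the separated molecules. The Gibbs free energy of activation is the electronic barrier plus the changes in zero-point energy and thermal enthalpy, plus the entropy term, which is minus the temperature times the change in entropy. This step has an electronic barrier of 75.1 kcal/mol; in free energy it stands at 84.4 kcal/mol: a correction of +9.3 kcal/mol. By itself the entropy term is +11.7 kcal/mol: two molecules that moved freely are one unit at the saddle point, and that motion is now vibration. 67 steps counted for the class: a median correction of +9.3 kcal/mol, four in five between +7.6 kcal/mol and +10.8 kcal/mol; this step's correction lies inside that range. For a further step of the class: its electronic barrier plus 9.3 kcal/mol, margin 1.7 kcal/mol: enough in at least four of five counted steps. For this step the sum is 84.4 kcal/mol, the computed barrier 84.4 kcal/mol: a gap of 0.0 kcal/mol, inside the margin. This step's electronic barrier is better taken from ωB97M-V/def2-TZVP, which on the same geometries gives 85.9 kcal/mol.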